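The question is how far along its path the saddle point of this step lies, and where that stands among the steps of its class.

As drawn, the step is `CO[C:4](=O)[C@:2]1(C)[CH:3]=[CH:9][C:6](c2ccco2)=[CH:8]1>>CO[C:4](=O)[C@H:3]1[C:2](C)=[CH:8][C:6](c2ccco2)=[CH:9]1`. On the left, the reacting atom C2 is a ring carbon with four carbon neighbours: the carbon of the methyl group, the ester carbon C4, and the ring atoms C3 and C8. C4 is the carbonyl carbon of a methyl ester, and it carries a doubly bonded oxygen and a methoxy group. C3 bears one hydrogen and is joined by a double bond to C9, which also bears one hydrogen. C8 bears one hydrogen as well and is joined by a double bond to C6. C6 carries a furan ring, attached through the furan carbon next to the furan oxygen, and is joined by a single bond to C9. The ring has five members, all carbon: C2, C3, C9, C6 and C8. On the right the same five atoms make up the ring. C3 now bears the ester group beside its one hydrogen, and it is the stereocentre of the product, as C2 is of the reactant. C2, with its methyl group, is now a doubly bonded ring carbon.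

The step drawn here, read from left to right, is a [1,5]-sigmatropic shift of an acyl group around a cyclopentadiene ring.

The ester carbon C4 moves from C2 to the neighbouring ring atom C3. The new bond C4-C3 forms and C4-C2 breaks: one bond forms and one breaks. The ester group keeps its doubly bonded oxygen and its methoxy group on C4 on both sides of the arrow. In the ring the double bonds change places: C2-C8 rises to a double bond, C9-C6 rises to a double bond, C3-C9 drops to a single bond and C6-C8 drops to a single bond. The hydrogens on C3, C8 and C9 stay on their atoms. The methyl group stays on C2 and the furan ring stays on C6 on both sides of the arrow.

Energies are electronic, at B3LYP-D3(BJ)/def2-SVP in the gas phase, counted from the minimum at the reactant end of the path; how far a bond has come means the share made of its change in Wiberg bond order between the path's two ends. 28.2 kcal/mol up to the saddle point, -4.1 kcal/mol from end to end of the path. At the saddle point C4-C3 measures 1.91 Å (bond order 0.41) and C4-C2 measures 1.91 Å (bond order 0.42). There the two forming and breaking bonds have come 49% of their way on the mean; in its class, 184 steps computed alike, the median is 49% and eight of ten lie between 48% and 52%: this step lies at that median. These steps split at their median reaction energy, -2.7 kcal/mol: the half with the lower reaction energies has its saddle points at a median of 49%, the other half at 50%: within a point of each other: in this class the two halves do not part; this step is of the half with the lower reaction energies. Its class beside two others computed alike, in the order of their median reaction energies; each gives that median and the median of how far the bonds have come at the saddle points: 72 steps of the kind a 1,3-dipolar cycloaddition of a nitrile oxide to a thiocarbonyl group: -35.0 kcal/mol, 23%; 206 steps of the kind a propargyl Claisen-type [3,3]-sigmatropic rearrangement to an allene: -23.6 kcal/mol, 39%; this step's own class, 184 steps: -2.7 kcal/mol, 49%. Within 3 points of the median of this step's class: there lie eight of ten or more of its steps, and so much a next step of the class has to allow for. At the more reliable ωB97M-V/def2-TZVP the median reaction energy for the 1,3-dipolar cycloaddition of a nitrile oxide to a thiocarbonyl group would be about -45 kcal/mol in place of -35.0 kcal/mol.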